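Bonds to make in `C/[N+:2]([CH2-:3])=[CH:7]\C#N.CC(C)(C)[C:9]#[CH:8]>>CC(C)(C)[C:9]1=[CH:8][C@H:7](C#N)[N:2](C)[CH2:3]1`: C7-C8 and C3-C9; no bond breaks as drawn. The step drawn here, read from left to right, is a 1,3-dipolar cycloaddition of an azomethine ylide to an alkyne.

Left side, the ylide `[CH2-:3]/[N+:2](C)=[CH:7]/C#N`: N2 holds the formal positive charge, with a methyl group, a single bond to C3 and a double bond to C7. C3 is a methylene carbon with the formal negative charge. C7 carries one hydrogen and the cyano group. The other reactant, the alkyne `[CH:8]#[C:9]C(C)(C)C`: C8 at its end carries one hydrogen, and C9 carries a tert-butyl group. Note the pairing: the cyano-bearing carbon bonds to the alkyne carbon with the hydrogen, and the methylene carbon bonds to the alkyne carbon with the tert-butyl group.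

Right side, `C[N:2]1[CH2:3][C:9](C(C)(C)C)=[CH:8][C@@H:7]1C#N`: a five-membered ring with one nitrogen and one carbon-carbon double bond. C8-C9, a triple bond on the left, is a double bond here. N2 is neutral, with single bonds only, and neither formal charge remains. C7 is a stereocentre, with its hydrogen, the cyano group, N2 and C8 around it, and the drawing gives one configuration.

A reaction energy is the difference between the separate, relaxed molecules of the two sides; all energies are electronic energies in the gas phase; both levels are run on one set of geometries, from B3LYP-D3(BJ)/def2-SVP. From B3LYP/def2-SVP to B3LYP-D3(BJ)/def2-SVP this step's reaction energy goes from -64.8 kcal/mol to -72.9 kcal/mol: the reaction energy shifts by -8.1 kcal/mol. Within the class, over 482 counted steps, the median shift is -7.4 kcal/mol, with eight of ten between -9.2 kcal/mol and -6.0 kcal/mol; this step is among those counted and lies inside that span. As to a further step of the class, take 7.4 kcal/mol off the value at B3LYP/def2-SVP, and the result estimates that step's reaction energy at B3LYP-D3(BJ)/def2-SVP, allowing 1.8 kcal/mol (how far that span reaches from its median); such a margin covers the move from one level to the other and says nothing of the error left at the second. Applied to this step, the rule turns -64.8 kcal/mol into -72.2 kcal/mol (less 7.4 kcal/mol); the value computed at B3LYP-D3(BJ)/def2-SVP is -72.9 kcal/mol; the difference, 0.7 kcal/mol, is inside the margin.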